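Question: for the step `C[N-:2][N+:6]#[C:1]c1ccccc1.CC(=O)[C:3]#[CH:9]>>CC(=O)[c:3]1[n:2](C)[n:6][c:1](-c2ccccc2)[cH:9]1`, how high is the barrier, how long are the forming bonds at the transition state, and what does that transition state look like?

The forecaster could see the structures, the bonds that change, the level, the medium and what was asked, and it could see no number of the calculation. The step drawn here, read from left to right, is a 1,3-dipolar cycloaddition of a nitrile imine to an alkyne. Partner A is `C[N-:2][N+:6]#[C:1]c1ccccc1`, which bears C1, N2 and N6, and partner B is `[CH:9]#[C:3]C(C)=O`, which bears C3 and C9. Partner A has a methyl group on N2 and a phenyl ring on C1, with N6 between them. Partner B has an acetyl group on C3, and C9 is its terminal carbon, which bears hydrogen. Two bonds form, C1-C9 and N2-C3. The product holds a ring of five atoms.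

From these structures the forecaster reasoned that partner A would be a nucleophilic partner with its reactive density at C1. It reasoned that the acetyl group would pull density from the triple bond and make C9 the most electrophilic site. The forecaster expected N2 to be the less nucleophilic end and C3 the less electrophilic carbon. It reasoned that the N2-C3 contact would therefore stay the longer of the two. A reactive partner A and an activated partner B should give a small barrier above the complex of the two partners. The forecaster expected a strongly exothermic step, and it thought this would push the transition state toward the reactant side. The transition state should therefore be early, with both forming bonds still long.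

How high is the climb? What follows is electronic energy at ωB97M-V/def2-TZVP on geometries from B3LYP-D3(BJ)/def2-SVP in the gas phase, with each barrier counted from the complex of the two partners, wherever nothing else is named. The calculation gives a 6.8 kcal/mol barrier in electronic energy above the complex of the two partners at ωB97M-V/def2-TZVP//B3LYP-D3(BJ)/def2-SVP in the gas phase. The blind forecast of 9.5 kcal/mol for the barrier in electronic energy above the complex of the two partners at ωB97M-V/def2-TZVP//B3LYP-D3(BJ)/def2-SVP in the gas phase lies 2.7 kcal/mol over the calculated value. Across the complete step the calculation finds a reaction energy of -114.4 kcal/mol in electronic energy between the minima at the two ends of the path at ωB97M-V/def2-TZVP//B3LYP-D3(BJ)/def2-SVP in the gas phase.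

Now the geometry of the saddle point. The optimised structure has C1-C9 measuring 2.27 Å at the transition state; the forecast of 2.18 Å for C1-C9 is 0.09 Å shorter than the calculated value and counts as a hit. For the contact between nitrogen and carbon, the computed structure has N2-C3 measuring 2.70 Å; the forecast of 2.50 Å for N2-C3 is 0.20 Å shorter than the calculated value. Both contacts finish as ring bonds, with C1-C9 measuring 1.41 Å at the product end of the path and N2-C3 measuring 1.37 Å.

What remains is the electronic side of the step and the look of the transition state. Charges are IAO charges and bond orders are Wiberg bond orders in the IAO basis, at B3LYP-D3(BJ)/def2-SVP. Among the frontier orbitals, the calculation places the HOMO of partner A at -5.8 eV at B3LYP-D3(BJ)/def2-SVP and the LUMO of partner B at -1.8 eV at B3LYP-D3(BJ)/def2-SVP. Opposite these stand the HOMO of partner B at -7.4 eV at B3LYP-D3(BJ)/def2-SVP and the LUMO of partner A at -1.4 eV at B3LYP-D3(BJ)/def2-SVP. The gap from the HOMO of partner B to the LUMO of partner A at B3LYP-D3(BJ)/def2-SVP, 6.0 eV, is larger than the gap from the HOMO of partner A to the LUMO of partner B at B3LYP-D3(BJ)/def2-SVP, 4.0 eV. On the way to the saddle point, partner A has given up 0.16 e of charge at the transition state, and partner B has taken up 0.16 e of charge at the transition state. The carbon end of partner A runs from a charge of -0.07 e on C1 at the reactant end of the path to a charge of 0.03 e on C1 at the transition state. The terminal carbon of partner B runs from a charge of -0.17 e on C9 at the reactant end of the path to a charge of -0.20 e on C9 at the transition state.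

The bonds themselves come next. The two forming contacts carry a C1-C9 bond order of 0.24 and an N2-C3 bond order of 0.10. The triple bonds drawn in the partners carry a C1-N6 bond order of 2.04 and a C9-C3 bond order of 2.59. C1-C9 has covered 17% of the way to its product bond order, and N2-C3 has covered 8% of the way to its product bond order. On average the two forming bonds stand at 12% of their change in bond order. Along the path the bonds change in one stage, and along the path N2-C3 lags behind C1-C9. The blind forecast that the transition state would be early holds: this is an early transition state.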